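`CC(=O)N(C)[C:5](=[CH2:9])[N-:4][N+:7]#[C:3]c1ccccc1`

A phenyl ring sits on C3 of the reactant `CC(=O)N(C)[C:5](=[CH2:9])[N-:4][N+:7]#[C:3]c1ccccc1`, and a triple bond joins C3 to N7. N7 carries the formal positive charge and its neighbour N4 the formal negative charge, in a molecule that is neutral overall. N4 is bonded to C5, which holds two further groups: a methylene end, C9, joined by a double bond, and an amide nitrogen that carries one methyl group and one acetyl group. The open chain runs from C3 through N7, N4 and C5 out to C9, and its two ends are the atoms that meet. The new bond C3-C9 forms and closes the chain on itself. In the same step, C3-N7 goes from a triple bond to a double bond, C5-C9 drops to a single bond and N4-C5 rises to a double bond. The product is `CC(=O)N(C)[C:5]1=[N:4][N:7]=[C:3](c2ccccc2)[CH2:9]1`. It contains a new five-membered ring and has no formal charges. C9 now bears C3 and C5 beside its two hydrogens.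

34 reactions that we have computed ourselves make up a card (the numbers of one class's reactions, counted together) of this reaction's class: each is, as drawn, a 1,5-electrocyclisation of an N-vinyl nitrile imine; these reactions all start from an N-vinyl nitrile imine with phenyl on the nitrile carbon and a group on the vinyl carbon that bears nitrogen. At ωB97M-V/def2-TZVP//B3LYP-D3(BJ)/def2-SVP in the gas phase, all energies are electronic; a barrier counts from the minimum at the reactant end of the path. On the card the middle eight tenths of the barriers run from 11.8 kcal/mol to 14.4 kcal/mol, around a median of 13.3 kcal/mol. Estimating each member by the median of all the others gives a mean absolute error of 0.8 kcal/mol, and 91% of the members come out within two kcal/mol. Made without this reaction, the estimate is 13.3 kcal/mol. This reaction's barrier from the calculation itself is 11.7 kcal/mol. Of the card's barriers eight in ten fill a range, and this one lies at its lower edge, within 0.1 kcal/mol of that end. By 1.6 kcal/mol the estimate is too high: a miss larger than the card's mean error, 0.8 kcal/mol. At the saddle point, C3-C9 measures 2.39 Å to 2.45 Å in eight of ten of the card's reactions, 2.41 Å by the card's estimate and 2.46 Å in the calculation.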